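In `c1ccc([C@H:2]([CH:1]=[CH2:4])[O:5][C:9]#[N:3])nc1` the carbon C2 carries four different neighbours: a hydrogen, the pyridyl ring, the vinyl group made of C1 and C4, and the oxygen O5 of a cyanate group. O5 is joined to C9, and C9 is triply bonded to the terminal nitrogen N3. In the product `c1ccc(/[CH:2]=[CH:1]/[CH2:4][N:3]=[C:9]=[O:5])nc1` the nitrogen sits on the former alkene terminus. Read from the drawings, N3-C4 forms and O5-C2 breaks. C2-C1 rises to a double bond, and C1-C4 drops to a single bond. The reacting atoms C2, O5, C9, N3, C4 and C1 close a ring of six atoms at the transition state.

The forecaster reasoned that the cyanate group is rich in energy and that its change into the cumulated double bonds of an isocyanate should release a great deal of it. It also expected a further gain from the new alkene, which would be conjugated with the pyridyl ring in the product. For the barrier, the forecaster argued that the ring-shaped shift of bonds would need no charged intermediate. The forecaster thought that the pyridyl group should stabilise partial positive character at C2 as the bond to oxygen lengthens, and that the ring nitrogen would damp this help only slightly. A trans alkene was expected to cost nothing extra.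

One convention comes ahead of the energies: unless something else is named, an energy here is an electronic energy at ωB97M-V/def2-TZVP on geometries from B3LYP-D3(BJ)/def2-SVP in the gas phase, and a barrier is counted from the reactant at its lowest located minimum. For this saddle point the calculation gives a barrier of 15.3 kcal/mol in electronic energy above the reactant at its lowest located minimum at ωB97M-V/def2-TZVP//B3LYP-D3(BJ)/def2-SVP in the gas phase. On the height of the climb, the blind forecast of 20.0 kcal/mol for the barrier in electronic energy above the reactant at its lowest located minimum at ωB97M-V/def2-TZVP//B3LYP-D3(BJ)/def2-SVP in the gas phase came out 4.7 kcal/mol too high. The energy change across the step is a reaction energy of -29.9 kcal/mol in electronic energy between the separate, relaxed molecules of the two sides at ωB97M-V/def2-TZVP//B3LYP-D3(BJ)/def2-SVP in the gas phase. The blind forecast of -25.0 kcal/mol for the reaction energy in electronic energy between the separate, relaxed molecules of the two sides at ωB97M-V/def2-TZVP//B3LYP-D3(BJ)/def2-SVP in the gas phase came out 4.9 kcal/mol too high.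

The starting point of the count can be moved. The same saddle point then shows a barrier of 14.7 kcal/mol in electronic energy above the minimum at the reactant end of the path at ωB97M-V/def2-TZVP//B3LYP-D3(BJ)/def2-SVP in the gas phase.

The level of theory can be changed on fixed geometries: with the saddle point and the minima on both sides kept as optimised at B3LYP-D3(BJ)/def2-SVP, the barrier in electronic energy above the reactant at its lowest located minimum in the gas phase comes to 9.4 kcal/mol at B3LYP-D3(BJ)/def2-SVP, 11.1 kcal/mol at PBE0-D3(BJ)/def2-TZVP, 13.9 kcal/mol at ωB97X-D/6-311+G(d,p), 14.5 kcal/mol at ωB97X-D/def2-TZVP and 15.3 kcal/mol at ωB97M-V/def2-TZVP. As shifts against the geometry's own level, set against B3LYP-D3(BJ)/def2-SVP, PBE0-D3(BJ)/def2-TZVP//B3LYP-D3(BJ)/def2-SVP raises the barrier, counted from the reactant at its lowest located minimum, by 1.7 kcal/mol, both in electronic energy in the gas phase. Next, set against B3LYP-D3(BJ)/def2-SVP, ωB97X-D/6-311+G(d,p)//B3LYP-D3(BJ)/def2-SVP raises the barrier, counted from the reactant at its lowest located minimum, by 4.5 kcal/mol, both in electronic energy in the gas phase. With the other basis set, set against B3LYP-D3(BJ)/def2-SVP, ωB97X-D/def2-TZVP//B3LYP-D3(BJ)/def2-SVP raises the barrier, counted from the reactant at its lowest located minimum, by 5.0 kcal/mol, both in electronic energy in the gas phase.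

The medium comes at the end. For toluene, going from the gas phase to a conductor-like polarizable continuum model of toluene at B3LYP-D3(BJ)/def2-SVP, in electronic energy, lowers the barrier, counted from the reactant at its lowest located minimum, by 1.9 kcal/mol, and going from the gas phase to the SMD (solvation model based on density) continuum model of toluene at B3LYP-D3(BJ)/def2-SVP, in electronic energy, lowers the barrier, counted from the reactant at its lowest located minimum, by 2.5 kcal/mol. For acetonitrile, going from the gas phase to a conductor-like polarizable continuum model of acetonitrile at B3LYP-D3(BJ)/def2-SVP, in electronic energy, lowers the barrier, counted from the reactant at its lowest located minimum, by 3.7 kcal/mol, and going from the gas phase to the SMD (solvation model based on density) continuum model of acetonitrile at B3LYP-D3(BJ)/def2-SVP, in electronic energy, lowers the barrier, counted from the reactant at its lowest located minimum, by 4.5 kcal/mol.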